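`[N-:1]=[N+:6]=[O:5].C1C[CH:2]=[C:4](C2OCCO2)C1`

The bonds to make are O5-C2 and N1-C4, in `[N-:1]=[N+:6]=[O:5].C1C[CH:2]=[C:4](C2OCCO2)C1>>C1C[C@@H:2]2[O:5][N:6]=[N:1][C@:4]2(C2OCCO2)C1`. Nothing on the drawing breaks outright. On the way, O5-N6 drops to a single bond and C2-C4 drops to a single bond. C2 carries a hydrogen and sits in the five-membered carbocycle; C4, in the same ring, carries a second five-membered ring with two oxygens. In the product O5, N6, N1, C4 and C2 make a new five-membered ring, so N1 sits on the carbon with the substituent and O5 on the carbon with the hydrogen. As drawn, from left to right, this step is a 1,3-dipolar cycloaddition of nitrous oxide to an alkene.

Anyone planning this reaction wants a figure for how hard it is. How high is the pass between these structures? Which kind of energy do I quote, and from which zero do I count? The same saddle point can be quoted in several ways, all correct, and I take them in turn.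

To fix the base line: unless something else is named, an energy here is an electronic energy at ωB97M-V/def2-TZVP on geometries from B3LYP-D3(BJ)/def2-SVP in the gas phase and a barrier is counted from the separated molecules. For this pass the calculation arrives at a barrier that comes to 26.0 kcal/mol in electronic energy above the separated molecules at ωB97M-V/def2-TZVP//B3LYP-D3(BJ)/def2-SVP in the gas phase. Next along the line stands a barrier that comes to 26.8 kcal/mol in electronic energy with zero-point energy above the separated molecules at ωB97M-V/def2-TZVP//B3LYP-D3(BJ)/def2-SVP in the gas phase. Enthalpy is the following stop, and there the calculation has a barrier that comes to 26.0 kcal/mol in enthalpy above the separated molecules at ωB97M-V/def2-TZVP//B3LYP-D3(BJ)/def2-SVP in the gas phase. At B3LYP-D3(BJ)/def2-SVP in the gas phase, enthalpy in place of electronic energy moves the barrier, counted from the separated molecules, by 0.0 kcal/mol: the two values count as about the same.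

The figure a kineticist asks for comes next. The activation term that enters the rate constant is the gap between the starting point and the saddle point once thermal motion is counted in. The plain harmonic version comes out as a barrier that comes to 38.1 kcal/mol in free energy (harmonic, 1 atm) above the separated molecules at ωB97M-V/def2-TZVP//B3LYP-D3(BJ)/def2-SVP in the gas phase. A different handling of the low modes leads to a barrier that comes to 38.3 kcal/mol in free energy (low modes after Grimme, 1 atm) above the separated molecules at ωB97M-V/def2-TZVP//B3LYP-D3(BJ)/def2-SVP in the gas phase. Changing the standard state as well brings us to a barrier that comes to 36.4 kcal/mol in free energy (low modes after Grimme, 1 M) above the separated molecules at ωB97M-V/def2-TZVP//B3LYP-D3(BJ)/def2-SVP in the gas phase. At B3LYP-D3(BJ)/def2-SVP in the gas phase, free energy (low modes after Grimme, 1 M) in place of electronic energy raises the barrier, counted from the separated molecules, by 10.4 kcal/mol.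

So far every count has started from the two molecules far apart. Yet the path itself begins at a minimum, where the two partners already sit together. What does the pass look like from down there? Take that minimum as the zero. The climb from it is a barrier that comes to 29.3 kcal/mol in electronic energy above the complex of the two partners at ωB97M-V/def2-TZVP//B3LYP-D3(BJ)/def2-SVP in the gas phase. Quoted as a free energy with the same low modes and standard state, the climb is a barrier that comes to 31.5 kcal/mol in free energy (low modes after Grimme, 1 M) above the complex of the two partners at ωB97M-V/def2-TZVP//B3LYP-D3(BJ)/def2-SVP in the gas phase. Counted from the complex of the two partners the barrier in electronic energy at B3LYP-D3(BJ)/def2-SVP in the gas phase is 4.8 kcal/mol higher than counted from the separated molecules. The depth of the complex is no sharp number here: in a double-zeta basis close partners borrow each other's basis functions, and that lowers both the complex and the transition state by a few kcal/mol against the separated molecules.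

And where does the step lead once the new ring is closed? The path ends with a reaction energy of -9.4 kcal/mol in electronic energy between the minima at the two ends of the path at B3LYP-D3(BJ)/def2-SVP in the gas phase. The same path has a reaction energy of -15.1 kcal/mol in electronic energy between the minima at the two ends of the path at ωB97M-V/def2-TZVP//B3LYP-D3(BJ)/def2-SVP in the gas phase.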